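Reading the groups off the drawing: `COC(=O)Oc1ccccc1-[c:8]1[n:3][n:6][n:4](C)[n:5]1>>COC(=O)Oc1ccccc1[C:8]#[N+:5][N-:4]C.[N:3]#[N:6]`. The reactant is a tetrazole, a five-membered ring of one carbon and four nitrogens, running C8, N3, N6, N4, N5 and back to C8. C8, the only carbon of that ring, carries a benzene ring. On the benzene carbon next to the point of attachment, ortho to the tetrazole, sits a methyl carbonate group, joined through an oxygen: its carbonyl carbon has one oxygen leading to the benzene ring and another leading to a methyl group. N4 carries a methyl group and stands between N6 and N5. N3 and N6 carry no substituent and are bonded to each other, with N3 on C8 and N6 on N4.

The step opens the ring at two places: C8-N3 breaks and N4-N6 breaks. This cuts N3 and N6 out of the ring as a pair, and they leave as dinitrogen, with N6-N3 now a triple bond. The other product is an open chain through C8, N5 and N4: C8-N5 is now a triple bond, N5 bears a formal positive charge, and N4 bears a formal negative charge beside its methyl group.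

A card (the numbers of one class's reactions, counted together) of this reaction's class rests on 35 reactions that we have computed ourselves; each is, as drawn, a loss of dinitrogen from a 2-substituted tetrazole to a nitrile imine; these reactions all start from a 2-methyl-5-phenyltetrazole with a group in the ortho position. Electronic energies throughout, at ωB97M-V/def2-TZVP//B3LYP-D3(BJ)/def2-SVP in the gas phase; barriers are measured from the minimum at the reactant end of the path. With 50.4 kcal/mol as their median, eight of ten of the card's barriers fall between 49.3 kcal/mol and 51.1 kcal/mol. Tried on its own members, each left out in turn, the median of the others misses the calculated barrier by 0.6 kcal/mol on the mean; 100% of these estimates lie within two kcal/mol. The other members' median gives this reaction 50.4 kcal/mol. This reaction's calculated barrier is 50.8 kcal/mol. The range of eight in ten of the card's barriers has this one inside it. The estimate stands 0.4 kcal/mol too low, which is smaller than the 0.6 kcal/mol that the card errs by on the mean. At the saddle point, the card has C8-N3 between 1.79 Å and 1.83 Å in eight of ten reactions and estimates 1.81 Å; calculated: 1.79 Å; the card has N4-N6 between 2.10 Å and 2.16 Å in eight of ten reactions and estimates 2.13 Å; calculated: 2.17 Å.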